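What did the forecaster have in front of it? Two drawn structures, the list of bonds that change, the level and the medium. No geometry of the saddle point and no energy. I take the same view before I look at any number.

The reactant is `[H]/[N:3]=[CH:1]/OC(C)[C:8](O)([OH:4])[CH2:2]C`. The product is `CC(O[CH:1]([NH2:3])[CH2:2]C)[C:8](O)=[O:4]`. I read the changes off the drawings. C2-C8 breaks. O4-H4 breaks. C1-C2 forms. N3-H4 forms. C1-N3 drops to a single bond. C8-O4 rises to a double bond. I count the reacting atoms: N3, C1, C2, C8, O4, H4. That is a ring of six atoms at the transition state. The ethyl group sits on C8 in the reactant and on C1 in the product. H4 sits on O4 in the reactant and on N3 in the product. One molecule on each side.

Now the forecaster's reasoning. The forecaster pictured a single motion in which the alkyl carbon and the hydroxyl hydrogen are both handed over around the ring. It reasoned that a saturated carbon would be costly to move in this manner, since its orbitals are directional and it has no spare lone pair. The partial bonds to that carbon should therefore be long and weak at the saddle point. The forecaster thought the carbon-carbon bond to be broken is strong, and it expected such a transfer to need more energy than a hydrogen transfer. On the other side, it expected the collapse of the diol carbon into a carboxylic acid to put the product below the reactant. From that, the forecaster concluded that the transition state should be central. It expected the breaking carbon-carbon bond to be stretched, and it expected the forming one to be slightly longer than that.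

I go to the geometry next. The calculation gives 2.11 Å for C2-C8 and 1.65 Å for O4-H4 and 2.38 Å for C1-C2 and 1.05 Å for N3-H4 at the transition state. I need a convention for how far each bond has changed: by bond order is meant the Wiberg bond order in the IAO basis, by charge the IAO charge, at B3LYP-D3(BJ)/def2-SVP on the data set's geometries. On the hydrogen, O4-H4 has made 85% of its change in bond order at the transition state, and N3-H4 has made 82% of its change in bond order. On the carbon, C2-C8 has made 52% of its change in bond order, and C1-C2 has made 28% of its change in bond order. Across the set, the four forming and breaking bonds have made 62% of their change in bond order on average. The two bonds that change only in order show a C1-N3 bond order of 1.42 and a C8-O4 bond order of 1.44. The migrating carbon carries a charge of -0.42 e on C2.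

Now I need energies, and I fix the convention: the level is B3LYP-D3/TZVP in the gas phase and the energies are given in electronic energy, unless something else is named; a barrier is counted from the reactant as the data set optimised it on its own. The RGD1 data set gives the energies, at B3LYP-D3/TZVP; ours, on the set's geometries, are the bond orders and charges, at B3LYP-D3(BJ)/def2-SVP; the set assigned the saddle point to this reaction with a trained classifier, and it reports no path followed from it at a DFT level. The data set lists this step in the opposite direction: the side told here as the reactant is the one that it lists as the product, and the barrier told here is counted from the data set's own energies of the saddle point and of that side.

How high is the climb? The calculation gives a 61.4 kcal/mol barrier in electronic energy at B3LYP-D3/TZVP in the gas phase (above the reactant as the data set optimised it on its own). Where does the product stand? The calculation gives a -10.2 kcal/mol reaction energy in electronic energy at B3LYP-D3/TZVP in the gas phase (between the molecules of the two sides, each as the data set optimised it on its own). For the way back the calculation gives a 71.6 kcal/mol reverse barrier in electronic energy at B3LYP-D3/TZVP in the gas phase (above the product as the data set optimised it on its own).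

I go through the verdicts one at a time. On the barrier: the blind forecast of 47.0 kcal/mol for the barrier in electronic energy at B3LYP-D3/TZVP in the gas phase (above the reactant as the data set optimised it on its own) was 14.4 kcal/mol too low. On the look of the saddle point: the blind forecast that the transition state would be central does not hold: this is a late transition state. On the breaking carbon-carbon bond: the blind forecast of 2.15 Å for C2-C8 at the transition state was 0.04 Å too long, which counts as a hit. On the forming carbon-carbon bond: the forecast of 2.25 Å for C1-C2 was 0.13 Å too short, which counts as a hit.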